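Take this step as you see it drawn: `C[C:8](=[O:3])[C@@H:5](C1CC1)[SiH3:7]>>C/[C:8]([O:3][SiH3:7])=[CH:5]\C1CC1`. As drawn, from left to right, this step is a 1,3-shift of a silyl group from carbon to oxygen. What sits at the reacting atoms on the left? The molecule there is a ketone: C8 is its carbonyl carbon, carrying a methyl group and doubly bonded to O3. Its neighbour C5 carries a hydrogen, a cyclopropyl ring and the silyl group, bonded through Si7, and you can see that C5 is a stereocentre as drawn. And on the right? That molecule is a silyl enol ether, and C5 is an alkene carbon there, no longer a stereocentre. Which bonds change? Si7-O3 is the new bond, and Si7-C5 is lost. C8-O3 drops to a single bond, and C5-C8 rises to a double bond. By reaction energy is meant the difference between the reactant and the product, each at its lowest located minimum; all energies are electronic energies in the gas phase; the two levels differ in how the energy is computed, not in the structures: the geometries are those of B3LYP-D3(BJ)/def2-SVP. This step's reaction energy reads -6.9 kcal/mol at B3LYP-D3(BJ)/def2-SVP and -8.5 kcal/mol at ωB97M-V/def2-TZVP, a shift of -1.6 kcal/mol. For this class (203 counted steps), the same change of level shifts the reaction energy by -1.8 kcal/mol in the median, by -2.6 kcal/mol to -0.4 kcal/mol in eight of ten; among those counted, this step lies inside that span. As to a further step of the class, the class's rule gives that step's reaction energy at ωB97M-V/def2-TZVP as the one at B3LYP-D3(BJ)/def2-SVP less 1.8 kcal/mol, with a margin of 1.4 kcal/mol, as far as that span reaches from the median; that margin is on the change of level alone. Applied to this step, the rule turns -6.9 kcal/mol into -8.7 kcal/mol (less 1.8 kcal/mol); at ωB97M-V/def2-TZVP the calculation gives -8.5 kcal/mol, a gap of 0.2 kcal/mol, inside the margin.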